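`Clc1ccccc1C[S@@H+:1][SiH2-:4]`

S1-H1 and Si4-H1 are the two bonds at stake in `Clc1ccccc1C[S@@H+:1][SiH2-:4]>>Clc1ccccc1C[S:1][SiH3:4]`.

The step drawn here, read from left to right, is a shift of a hydrogen from sulfur to silicon in the Lewis adduct of a silylene with a single thiol molecule, the second half of the insertion into the S-H bond, computed in the gas phase.

Which of the two is new, and which is gone? Si4-H1 forms: it is absent from the reactant and present in the product. S1-H1 breaks: the hydrogen named H1 is bonded to sulfur on the reactant side and to silicon on the product side. As drawn, one bond forms and one bond breaks.

What does the reactant carry at the reacting atoms? The reactant, `[SiH2-:4][SH+:1]Cc1ccccc1Cl`, is a single molecule with two formal charges on adjacent atoms: a plus on S1 and a minus on Si4. S1 also bears a chlorobenzyl group, in which a methylene links sulfur to a benzene ring, and the chlorine stands on the ring carbon next to the one holding that methylene. Si4 carries two hydrogens of its own. The labelled drawing gives S1 a specified configuration.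

What stands on the other side of the arrow? The product, `[SiH3:4][S:1]Cc1ccccc1Cl`, is also a single molecule, and it is drawn with a formal charge on no atom. Its sulfur is a plain two-connected atom. The hydrogen count at Si4 stands at three, with the former H1 among them.

In this class one molecule becomes another; geometries, harmonic frequencies and energies are all computed at B3LYP-D3(BJ)/def2-SVP in the gas phase; the two reaction energies told here are taken between the reactant and the product, each at its lowest located minimum, as the product side's energy less the reactant side's; 298.15 K, every species an ideal gas at 1 atm; the entropy term means minus the temperature times the entropy of the product side less that of the reactant side, so lost entropy shows as a plus. This step's reaction energy: -42.3 kcal/mol in electronic energy, -41.0 kcal/mol in free energy; the correction is +1.3 kcal/mol. The entropy term alone comes to +0.8 kcal/mol: as many molecules leave as entered, and what changes is mostly vibration; zero-point energy and thermal enthalpy make up the other +0.5 kcal/mol of the correction. Leaving the class aside and counting all 17,607 computed steps in which one molecule becomes another, none larger than 26 non-hydrogen atoms, +0.1 kcal/mol is the median correction, and from -1.6 kcal/mol to +3.1 kcal/mol lie four in five; for a step whose class is not counted, that gives the rule by the count of molecules: the electronic reaction energy as it stands, margin 3.0 kcal/mol. In this one class 141 steps are counted: median correction +1.3 kcal/mol, four fifths of them between +0.5 kcal/mol and +2.2 kcal/mol; this step lies inside that range. The class's own rule puts the reaction energy in free energy of a further step of the class at its electronic reaction energy plus 1.3 kcal/mol, margin 0.9 kcal/mol (how far that range reaches from its median: at least four in five of the counted steps stay within that margin); the margins told here describe the correction's spread, not the reaction energy's accuracy; 0.9 kcal/mol on a median correction of 1.3 kcal/mol: more than half: what the class adds for a further step is the direction of the correction more than a number. Here the rule by the count of molecules leaves -42.3 kcal/mol as it stands, and the calculation gives -41.0 kcal/mol: a gap of 1.3 kcal/mol, inside that rule's margin of 3.0 kcal/mol. The class's rule on this step: -42.3 kcal/mol plus 1.3 kcal/mol gives -41.0 kcal/mol, which is the computed value to the tenth; here the class's rule comes nearer.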